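How far along its path does the saddle point lie in the step `O=[c:6]1[o:1][n:5][c:3](-[c:7]2ccc(C3CC3)nc2)[o:2]1>>O=[C:6]=[O:1].c1c[c:7]([N:5]=[C:3]=[O:2])cnc1C1CC1`, and does this step go with others of its kind?

Let us start with the bonds that have to be made and broken. The bond C7-N5 forms, while C7-C3, N5-O1 and C6-O2 break: that is one bond made and three broken. The step drawn here, read from left to right, is a loss of carbon dioxide from a dioxazolone to an isocyanate (the Lossen type).

Now let us go through the structures slowly, atom by atom, and give each of those changes its place. The reactant is `O=[c:6]1[o:1][n:5][c:3](-[c:7]2ccc(C3CC3)nc2)[o:2]1`. It is built around a five-membered ring holding two carbons, two oxygens and one nitrogen. Going round that ring with the labels, C6 is bonded to O1 and O2, and it also carries a carbonyl oxygen outside the ring. O1 is bonded to N5, N5 to C3, and C3 to O2, so the ring closes.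

Next, look at what the reacting atoms bear. N5 and O1 carry no group at all beyond their ring neighbours. C3 bears a pyridine ring, attached through its ring carbon C7. Each of the two ring neighbours of C7 is a carbon bearing hydrogen, and one of them is attached to the pyridine nitrogen. Three ring bonds from C7, in either direction, stands the carbon that bears a cyclopropyl group, and that carbon is also bonded to the pyridine nitrogen.

Now read the products. One is `O=[C:6]=[O:1]`, which holds C6, O1 and the carbonyl oxygen. With C6-O2 broken, O1-C6 rises to a double bond. The other is the isocyanate `[O:2]=[C:3]=[N:5][c:7]1ccc(C2CC2)nc1`. In it, C7 sits on N5, and C3 is bonded to N5 and O2, with C3-O2 risen to a double bond. So the pyridine ring has moved from C3 to N5, taking its cyclopropyl group along, and the old five-membered ring has come apart into two molecules.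

Counted from the minimum at the reactant end of the path, the energies are electronic, at B3LYP-D3(BJ)/def2-SVP in the gas phase; how far a bond has come is measured by the share made of its change in Wiberg bond order from end to end of the path. The step has a barrier of 41.5 kcal/mol and a reaction energy of -45.6 kcal/mol. The saddle point in numbers: C7-N5 2.14 Å (bond order 0.18), C7-C3 1.52 Å (bond order 0.86), N5-O1 1.94 Å (bond order 0.35) and C6-O2 2.09 Å (bond order 0.22). The 255 steps of its class, computed alike, have a median of 45% for how far the four forming and breaking bonds have come at the saddle point, and eight of ten lie between 44% and 46%; here it is 45% on the mean: this step lies at that median. These steps split at their median reaction energy, -46.1 kcal/mol: the more downhill half has its saddle points at a median of 45%, the other half at 45%: within a point of each other: in this class the two halves do not part; this step is of the less downhill half. Taken class by class, 159 classes computed alike: the classes' saddle points lie at a median of 26% in the third with the most downhill median reaction energies (-108.0 kcal/mol to -34.6 kcal/mol), 39% in the middle third, 51% in the third at the uphill end (-9.5 kcal/mol to +38.3 kcal/mol); this step's class, at -46.1 kcal/mol, belongs to the first third; for related steps textbooks know this direction, the more downhill the earlier the saddle point, as the Hammond postulate. Eight of ten or more of the steps of this step's class keep within one point of its median; allow for as much on a next step of the class.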